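In `C[C:1]1=[C:2](O)[C:5](C)(O)[C:7]1=O>>C[C:1](=[C:7]=O)/[C:2](O)=[C:5](\C)O`, C5-C7 has to break and no bond has to form, while C5-C2, C2-C1 and C7-C1 change their order. What is called its class here: steps of two public data sets, computed anew, whose bonds form, break and change in order between the same elements and in the same pattern as this one's.

What is the reactant? It is a cyclobutenone, `C[C:1]1=[C:2](O)[C:5](C)(O)[C:7]1=O`, whose four-membered ring is made of the carbons C1, C2, C5 and C7. C1 and C2 share the double bond of the ring. C7 is the ketone carbon, with a double bond to its oxygen and single bonds to C1 and C5.

What sits on these ring atoms? C1 carries a methyl group and C2 a hydroxyl group. C5 is the one saturated atom of the ring, and it carries a methyl group and a hydroxyl group. C7 carries its oxygen and nothing else.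

What happens to each bond? C5-C7 breaks, and the ring opens. C5-C2 rises to a double bond. C2-C1 drops to a single bond. C7-C1 rises to a double bond.

Does anything else take part? No second molecule enters the reaction, and no atom carries a formal charge on either side. Each hydrogen stays on its atom, and all four substituents on C1, C2 and C5 that were named for the hydroxyl and methyl groups remain in place, as does the oxygen on C7.

What is new in the product? The product, `C[C:1](=[C:7]=O)/[C:2](O)=[C:5](\C)O`, is an open chain with no ring. Its new features are a ketene unit, with C7 doubly bonded to both C1 and its oxygen, and an enediol unit, with a hydroxyl group on each of C2 and C5. As drawn, C1 and the methyl group on C5 stand cis across the new double bond.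

Both barriers are electronic energies in the gas phase, counted from the minimum at the reactant end of the path, on geometries from B3LYP-D3(BJ)/def2-SVP.

Between M06-2X/def2-TZVP and ωB97M-V/def2-TZVP this step's barrier moves by +1.3 kcal/mol: from 27.0 kcal/mol to 28.3 kcal/mol. For that change the class's median is +0.7 kcal/mol over 40 steps computed alike; eight of ten lie between 0.0 kcal/mol and +1.0 kcal/mol; this step lies over the upper end of that span. In eight of ten or more of these steps the class's median, added to the barrier at M06-2X/def2-TZVP, gave the barrier at ωB97M-V/def2-TZVP to within 0.7 kcal/mol: on a next step of the class computed alike allow for that much. On this step itself 27.0 kcal/mol with the median added gives 27.7 kcal/mol, 0.6 kcal/mol from the 28.3 kcal/mol at ωB97M-V/def2-TZVP: within that allowance; the allowance is the longer of the span's two sides, so a step beyond the span's nearer end can still lie within the allowance; taken as it is, the barrier at M06-2X/def2-TZVP misses that at ωB97M-V/def2-TZVP by 1.3 kcal/mol; this step is one of the 40 steps counted.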